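Notes to self: start with the groups at the reacting atoms, straight from the drawing: `CO[C:1]([CH:2]=[CH2:9])=[CH2:5].C[C:4](C)=[S:7]>>CO[C:1]1=[CH:2][CH2:9][S:7][C:4](C)(C)[CH2:5]1`. The step drawn here, read from left to right, is a hetero-Diels-Alder reaction of a diene with a thiocarbonyl compound. On the left stands the diene `[CH2:9]=[CH:2][C:1](=[CH2:5])OC`, a four-carbon chain with double bonds at C5-C1 and C2-C9. A methoxy group sits on C1, C2 carries one hydrogen, and C5 and C9 are the two methylene ends of the chain. Its partner `C[C:4](C)=[S:7]` has two methyl groups on C4, and C4 is double-bonded to the sulfur S7. On the right stands `CO[C:1]1=[CH:2][CH2:9][S:7][C:4](C)(C)[CH2:5]1`, a six-membered ring with one sulfur atom in it. The ring runs C1, C2, C9, S7, C4, C5 and back to C1. The new bond C5-C4 joins one methylene end of the diene to the carbon of the partner. The new bond C9-S7 joins the other methylene end to the sulfur. Nothing is cut outright. C5-C1 drops to a single bond, C2-C9 drops to a single bond, and C4-S7 drops to a single bond. C1-C2 rises to a double bond, and the methoxy group now stands on a ring carbon of that double bond. Reaction energies are differences between the separate, relaxed molecules of the two sides; one set of geometries, optimised at B3LYP-D3(BJ)/def2-SVP, serves both levels; all energies are electronic energies in the gas phase. This step's reaction energy is -39.1 kcal/mol at M06-2X/def2-TZVP and -40.4 kcal/mol at ωB97M-V/def2-TZVP; the shift is -1.3 kcal/mol. Over 160 counted steps of this class, the shift has its median at -2.8 kcal/mol; -4.3 kcal/mol to -1.4 kcal/mol holds eight of ten; among those counted, this step lies over that span. On a further step of the class, take 2.8 kcal/mol off the value at M06-2X/def2-TZVP, and the result estimates that step's reaction energy at ωB97M-V/def2-TZVP, allowing 1.5 kcal/mol (how far that span reaches from its median); what the margin covers is the shift's spread among the counted steps, not the error of either level; a margin of more than half the median (1.5 kcal/mol on 2.8 kcal/mol) leaves the sign of the shift settled in eight cases of ten and its size open between -4.3 kcal/mol and -1.4 kcal/mol: what carries over is which way, not how far. For this step the rule yields -39.1 kcal/mol less 2.8 kcal/mol, that is -41.9 kcal/mol; at ωB97M-V/def2-TZVP the calculation gives -40.4 kcal/mol, 1.5 kcal/mol away, inside the margin; the rule aside, only 1.3 kcal/mol separates the value at M06-2X/def2-TZVP from the value at ωB97M-V/def2-TZVP: the estimate lies further off than that; since the margin is the span's longer side, a step beyond the end nearer the median can still lie inside it.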